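Every bond stays in place across the steps treated here, and the start and the end of each step share one drawing. The first example is case A, `c1cc(ccc1C)S(=O)(=O)n1n([c:4](=[O:8])[c:5](-[c:2]2[cH:6]n(C(=O)C)c3ccc[cH:10][c:3]32)[c:1]1[CH3:7])S(=O)(=O)c1ccc(cc1)C`. The second example is case B, `[CH3:20][c:14]1[c:16]([c:15](=[O:13])n(n1C)-c1ccccc1)-[n:19]1[c:12](-[c:11]2ccccc2)c(-c2ccccc2)c2c(nc([n:18][c:17]12)C)Cl`. The step, each time, is a biaryl-type turn through the plane. The only change is the angle between two ring systems joined by a single bond. The origin of geometries and energies is OrbMol v2 (a neural network potential). Both drawings hold a five-membered ring with two adjacent nitrogens and a ring carbonyl, and in both this ring meets the moving bond through a carbon. On the other side of that bond stands a second five-membered ring, fused in both drawings to a six-membered ring. The partner atom differs: a ring carbon in case A, a ring nitrogen in case B. Case A has a fused benzene ring, an acetyl group on its nitrogen, and two sulfonyl groups on the adjacent nitrogens, each ending in a methyl-bearing benzene ring. Case B has a fused ring with two nitrogens, a chlorine and a methyl group, and its adjacent nitrogens bear a methyl group and a phenyl group. Each passage sends the two ring systems past one another along two edges, and the contact on each edge can be read at the top.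

Around C5-C2 of case A, C4 bears a carbonyl oxygen, C1 bears a methyl group, C6 bears a hydrogen and C3 belongs to a fused ring. In the flat form of case A C1 lines up with C6, and C4 with C3. At the saddle point the twist of one ring against the other of case A comes to 3°; it is about 50° in the form it leaves and about 60° in the form it reaches. The torsion angle C1-C5-C2-C3 of case A is -177° in the transition state. C5-C2 of case A is 1.46 Å in the form it leaves, 1.47 Å at the saddle point and 1.46 Å in the form it reaches. The angle C5-C2-C3 of case A is 126° in the form it leaves, 130° at the saddle point and 126° in the form it reaches. On the edge where C1 of case A faces C6, the closest contact at the transition state is H7···H6 at 2.08 Å. On the edge where C4 of case A faces C3, the closest contact at the saddle point is O8···H10 at 2.07 Å. What does this passage cost? Counting starts at the starting form, in gas-phase electronic energy. The climb requires a barrier of 5.2 kcal/mol for case A. One starting conformer of each molecule was followed. Counted from the start, the final form of case A is 1.3 kcal/mol higher. The end form faces a return barrier of case A of 3.9 kcal/mol. The potential approximates ωB97M-V/def2-TZVPD.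

Around N19-C16 of case B, C14 bears a methyl group, C15 bears a carbonyl oxygen, C12 bears an aryl ring and C17 belongs to a fused ring. Going through the plane brings C12 of case B past C15 and C17 past C14. In the form it leaves the twist about N19-C16 of case B is about 85°, at the transition state 8°, in the form it reaches about 60°. The torsion angle C12-N19-C16-C14 of case B measures -163° at the transition state. At the transition state N19-C16 of case B comes to 1.43 Å; it is 1.41 Å in the form it leaves and 1.40 Å in the form it reaches. The angle N19-C16-C14 of case B moves from 126° through 130° at the transition state to 128°. Where C12 of case B passes C15, C11···O13 closes to 2.60 Å in the transition state. Where C17 of case B passes C14, N18···H20 closes to 2.38 Å at the saddle point. The passage here demands a barrier of 22.9 kcal/mol for case B. Each molecule has one computed transition state here, and others may exist. End minus start of case B comes to 0.6 kcal/mol, and the two count as level. The barrier of case B is 17.7 kcal/mol higher than that of case A. The comparison sets two ring pairs side by side, each with its own substituents and its own atoms at the moving bond. These are different molecules, so a gap in barrier need not come from the axis alone.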